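In `O=C1c2ccccc2C(C(O)=C1C[CH:5]=[O:10])=O.[CH:8](=[CH:6]\C)/[N:2]1[C@@H](CCC1)[C:7]([OH:1])=O>>C[C@H:6](/[CH:8]=[N+:2]1/[C@H]([C:7](=O)[O-:1])CCC1)[C@H:5](CC1C(c2c(cccc2)C(=O)C=1O)=O)[OH:10]`, two bonds have to be made, C5-C6 and O10-H1, and one has to be broken, H1-O1. In the reactants, C5 is the aldehyde carbon, double-bonded to O10, while C6 and C8 are double-bonded, with N2 attached to C8. H1 sits on O1 of the carboxylic acid group. Between the two sides, C8-C6 falls to a single bond, N2-C8 turns into a double bond, and O10-C5 drops to a single bond. In the product, O10 and H1 make up the hydroxyl group on C5, N2 bears a positive formal charge and O1 a negative one. The change drawn is an addition of a proline enamine to an aldehyde.

How high does the saddle point of this step stand, and how does that figure depend on the kind of energy and on the zero of the count? In what follows, gas-phase electronic energy is meant, counted from the separated molecules, except where stated. A neural network potential named OrbMol v2 yielded the energies and geometries. In the calculation the step faces a 4.0 kcal/mol barrier in electronic energy above the separate molecules. The path was traced from one initial conformer.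

What happens on going to another kind of energy? In the treatment of low modes after Grimme, the entropy of each vibration lies between that of a harmonic oscillator and that of a free rotor, and the softer the vibration, the closer it comes to the rotor, while zero-point energy and enthalpy stay harmonic. The barrier measured from the separated molecules climbs by 16.2 kcal/mol once free energy (Grimme's treatment of low modes, 298 K, 1 atm) takes the place of electronic energy. The count then comes to a 20.2 kcal/mol barrier in free energy above the separate molecules.

From where is the barrier counted? The separated molecules are one zero, and the minimum formed by the two partners is a second. From the complex of the two partners the electronic barrier is 9.9 kcal/mol higher than from the separated molecules. The same saddle point stands at a 13.9 kcal/mol barrier in electronic energy above the two partners' complex. For the other kind of energy the figure is a 15.3 kcal/mol barrier in free energy above the two partners' complex.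

The step has a reaction energy that comes to -0.9 kcal/mol in electronic energy between the minima at either end (a count that starts at the reactant complex). The potential mimics ωB97M-V in def2-TZVPD. To agree with DFT on like steps, the energy of the saddle point was lowered by three tenths of a kcal/mol.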